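At the reactant end two molecules lie side by side, with every bond as drawn. One is the azide `CC(C)[N:7]=[N+:9]=[N-:5]`. Its chain of three nitrogen atoms runs from N7, which carries the isopropyl group, through the formally positive N9 to the formally negative terminal N5. The other is the nitroalkene `C[C:6]([N+](=O)[O-])=[CH2:8]`. Here C6 carries a methyl group and the nitro group, and C8 is an unsubstituted methylene end.

What has to happen to reach `CC(C)[N:7]1[N:9]=[N:5][CH2:8][C@:6]1(C)[N+](=O)[O-]`? N7-C6 forms and N5-C8 forms. The drawn structures also show that C6-C8 drops to a single bond, that N7-N9 drops to a single bond, and that N9-N5 stays a double bond in the drawing. The product holds a ring of five atoms: N7, N9, N5, C8 and C6. C6 becomes a stereocentre with four different neighbours.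

Several things remain open. How distant are the ends of the two molecules where the bond changes set in, and what is the energy there? Where on the path does the saddle point stand, and how high is it? Do the bond changes come in one sweep or in separate portions? And where does each new bond reach the midpoint of its own change?

Two conventions are needed before any number. For the energies, barriers are counted from the complex of the two partners; unless something else is named they are given in electronic energy, in the gas phase, at B3LYP-D3(BJ)/def2-SVP. For the bonding, charges are IAO charges and bond orders are Wiberg bond orders in the IAO basis.

The place to look now is the pair of gaps between the azide's end atoms and the two alkene carbons. 1% into the stretch of the path in which the bonds change, the electronic energy at B3LYP-D3(BJ)/def2-SVP in the gas phase stands at 7.5 kcal/mol above the complex of the two partners; N7-C6 is 2.54 Å long (bond order 0.05), N5-C8 is 2.58 Å long (0.06).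

Next comes the question of the saddle point, where the reacting atoms form a ring of five atoms. In the calculation, the transition state lies at 46% of the stretch of the path in which the bonds change. As for its character, judged by how far the bond changes have come, the transition state is early.

How high is it? The path's own summit corresponds to a barrier of 18.7 kcal/mol in electronic energy above the complex of the two partners at B3LYP-D3(BJ)/def2-SVP in the gas phase. A single-point energy on the same geometries yields a barrier of 22.7 kcal/mol in electronic energy above the complex of the two partners at ωB97M-V/def2-TZVP//B3LYP-D3(BJ)/def2-SVP in the gas phase.

Is there any pause between the bond changes? The computed profile says that along the path the bonds change in one stage.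

Each new bond can also be asked for its own midpoint. For the bond at the substituted carbon, N7-C6 reaches half of its change at 62% of the stretch of the path in which the bonds change. For the bond at the methylene end, N5-C8 reaches half of its change at 50% of that stretch.

What remains is the product end, where the same two distances are to be read again, now as ring bonds. 100% into the stretch of the path in which the bonds change, the electronic energy at B3LYP-D3(BJ)/def2-SVP in the gas phase stands at 12.0 kcal/mol below the complex of the two partners; N7-C6 is 1.56 Å long (bond order 0.91), N5-C8 is 1.49 Å long (0.99).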